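Start with what the drawing of `CC(=O)[N-:4]/[N+:6](C)=[N:7]/C(F)F` tells you. Three nitrogens stand in a row. N4 carries the acetyl group and the formal negative charge, N6 carries a methyl group and the formal positive charge, and N7 carries the difluoromethyl group and is double-bonded to N6. The partner is the alkyne `FC(F)(F)[C:8]#[CH:3]`, where C8 carries the trifluoromethyl group and C3 carries the hydrogen.

The two ends of the nitrogen chain have to reach the two alkyne carbons, and there are two ways to line them up. On path 1, N7-C3 and N4-C8 form, giving `CC(=O)[N:4]1[C:8](C(F)(F)F)=[CH:3][N:7](C(F)F)[N:6]1C`. On path 2, N7-C8 and N4-C3 form, giving `CC(=O)[N:4]1[CH:3]=[C:8](C(F)(F)F)[N:7](C(F)F)[N:6]1C`. Each product is a ring of five atoms holding N4, N6, N7, C3 and C8. The trifluoromethyl group sits on the ring carbon next to N4 in the first product and next to N7 in the second. In both, N7-N6 drops to a single bond and C3-C8 drops to a double bond.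

From the drawings alone, the forecaster reasoned that N4 would be the donor end of the chain because of its formal negative charge. It thought that the acetyl group would pull some of that charge into its carbonyl. The forecaster expected that N4 would still hold the largest share of the filled frontier orbital. It judged that N7 would be the poorer donor and the better acceptor end, given its difluoromethyl group and its neutral imine-like position. The forecaster expected that a nucleophile would prefer C3 on the alkyne because negative character would then develop on C8 beside the trifluoromethyl group. It thought that C3 would also be the open end of the alkyne. The matched pairing should then be N4 with C3 and N7 with C8, the pairing of path 2. Path 1 would force N4 onto the carbon bearing the trifluoromethyl group and would ask the weak N7 end to attack what the forecaster called the unactivated carbon, probably mistakenly, since the trifluoromethyl group activates C3 towards nucleophiles. The forecaster expected that path 2 would have the lower barrier, and it guessed a size for the gap.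

Barriers are counted from the separated molecules; unless something else is named they are given in electronic energy, in the gas phase, at ωB97M-V/def2-TZVP//B3LYP-D3(BJ)/def2-SVP. On the order of the two paths, the blind forecast that path 2 would have the lower barrier holds: the barrier in electronic energy above the separated molecules at ωB97M-V/def2-TZVP//B3LYP-D3(BJ)/def2-SVP in the gas phase on path 2, 10.8 kcal/mol, is lower than that on path 1, 12.3 kcal/mol. The blind forecast of 2.5 kcal/mol for the gap by which path 2 would lie below the other, both barriers taken in electronic energy above the separated molecules at ωB97M-V/def2-TZVP//B3LYP-D3(BJ)/def2-SVP in the gas phase, came out 1.0 kcal/mol too large, which counts as a hit.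

Side by side, the barrier in electronic energy above the separated molecules at ωB97M-V/def2-TZVP//B3LYP-D3(BJ)/def2-SVP in the gas phase of path 1 lies 1.5 kcal/mol above that of path 2, and path 2 is favoured over path 1, of the paths computed.

What do the two transition states look like? The bond orders are of Wiberg's kind, in the IAO basis, at B3LYP-D3(BJ)/def2-SVP. In each transition state the reacting atoms form a ring of five atoms, and the transition state is early in both paths. On path 1, N4-C8 at the transition state of path 1, 2.32 Å, is longer than N7-C3, 2.04 Å. Turning to path 2, N4-C3 at the transition state of path 2, 2.09 Å, is shorter than N7-C8, 2.26 Å, and at the transition state of path 2, N4-C3 and N7-C8 are about equally far along.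

How far have the forming bonds come on each path? Here the mean share of their change in bond order that the two forming bonds have made at the transition state of path 2, 28%, and that at the transition state of path 1, 29%, are about the same. On how evenly the two new bonds form, the synchronicity at the transition state of path 2, 0.94, is larger than that at the transition state of path 1, 0.81.

The two products can be set side by side as well: the reaction energy in electronic energy between the separate, relaxed molecules of the two sides at ωB97M-V/def2-TZVP//B3LYP-D3(BJ)/def2-SVP in the gas phase on path 1, -71.6 kcal/mol, is higher than that on path 2, -75.2 kcal/mol.

Beside the barriers above stand a barrier on path 1 of 4.8 kcal/mol in electronic energy above the separated molecules at B3LYP-D3(BJ)/def2-SVP in the gas phase and a barrier on path 2 of 3.8 kcal/mol in electronic energy above the separated molecules at B3LYP-D3(BJ)/def2-SVP in the gas phase.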